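`N#Cc1cccc([C@@:1]23[CH:11]=[CH:6][C@@H:4]([CH:7]=[CH:2]2)[CH2:3][CH2:9]3)c1`

A phenyl ring carrying a cyano group stands on the bridgehead carbon C1, and a plain hydrogen on the opposite bridgehead carbon C4, in the reaction as drawn: `N#Cc1cccc([C@@:1]23[CH:11]=[CH:6][C@@H:4]([CH:7]=[CH:2]2)[CH2:3][CH2:9]3)c1>>N#Cc1cccc(-[c:1]2[cH:11][cH:6][cH:4][cH:7][cH:2]2)c1.[CH2:3]=[CH2:9]`. The step drawn here, read from left to right, is a retro-Diels-Alder loss of an alkene from a bicyclooctadiene to an arene.

The cyano group lies meta to the ring carbon that is bonded to C1. C1 carries no hydrogen of its own. The reactant is built on a six-membered ring of C1, C11, C6, C4, C7 and C2, with double bonds drawn at C11-C6 and C7-C2. A two-carbon bridge of C3 and C9 spans this ring from C4 to C1, and each of the bridge carbons is a methylene. The product side holds two molecules. One is a cyanobiphenyl, whose second ring is the six-membered ring of the reactant, now drawn as a benzene ring with C1 and C4 para to each other. The other is ethene, made up of C3 and C9. Two bonds break, C1-C9 at one bridgehead and C4-C3 at the other, and the drawing shows no bond between atoms that were unbonded in the reactant. C3-C9 rises to a double bond. C1-C11, C1-C2, C6-C4 and C4-C7 gain double-bond character in the benzene ring, where C11-C6 and C7-C2 become ring bonds of the arene. C1 and C4 start as saturated carbons and end as ring carbons of that arene.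

Both reaction energies are taken between the separate, relaxed molecules of the two sides, the reactant side's energy being taken off the product side's; throughout this class one molecule becomes two; the geometries, the harmonic frequencies and the energies all come from one level, B3LYP-D3(BJ)/def2-SVP in the gas phase; 298.15 K, every species an ideal gas at 1 atm. This step's reaction energy is -6.8 kcal/mol in electronic energy and -23.0 kcal/mol in free energy: a correction of -16.2 kcal/mol. By itself the entropy term is -13.6 kcal/mol: each of the two products has translation and rotation of its own, where the one reactant had a single share; zero-point energy and thermal enthalpy make up the other -2.6 kcal/mol of the correction. Taking every class together, over 8,144 computed steps in which one molecule becomes two, none larger than 24 non-hydrogen atoms, around a median of -15.1 kcal/mol, four in five of the corrections lie from -17.1 kcal/mol to -13.3 kcal/mol; so a step of no known class is estimated by its electronic reaction energy less 15.1 kcal/mol, with 2.0 kcal/mol as the margin. The margin is too narrow for some kinds of splitting, though, which take off about 18 kcal/mol. In this one class 149 steps are counted: median correction -16.5 kcal/mol, four fifths of them between -17.0 kcal/mol and -15.8 kcal/mol; this step's own correction lies inside that range. On a further step of the class the estimate of the reaction energy in free energy is its electronic reaction energy less 16.5 kcal/mol, give or take 0.7 kcal/mol, as far as that range reaches from the median; the two margins come from how far the corrections scatter; the error of the level itself is in neither. On this step, by the count of molecules alone, -6.8 kcal/mol less 15.1 kcal/mol gives -21.9 kcal/mol, 1.1 kcal/mol from the computed -23.0 kcal/mol: inside the count's margin of 2.0 kcal/mol. The class's rule yields -6.8 kcal/mol less 16.5 kcal/mol, that is -23.3 kcal/mol, and leaves 0.3 kcal/mol to the computed -23.0 kcal/mol: inside the class's margin of 0.7 kcal/mol; on this step the class's rule is the closer of the two.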